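Both paths start from the same pair on the board, `C/[N+:7]([CH2-:6])=[CH:1]\[C:9](C)=O` and `c1cc([C:2]#[CH:5])ccn1`. Let us read them slowly. In the left-hand molecule, N7 carries a formal positive charge, a methyl group and a double bond to C1, and the methylene end C6 carries the formal negative charge. C1 holds a hydrogen and the acetyl group, whose carbonyl carbon is C9. In the right-hand molecule, C2 bears the pyridine ring and is triply bonded to C5, and C5 holds a hydrogen.

Much is shared whichever way we draw the arrows. C1 and C6 are the two carbons that take up the alkyne, and two new carbon-carbon bonds form in each path. In each path C2-C5 drops to a double bond and C1-N7 drops to a single bond. Each product as drawn has a five-membered ring with one nitrogen and one carbon-carbon double bond in it, and in each the acetyl group stands on a ring carbon bonded to the nitrogen.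

The fork lies in which alkyne carbon goes to which end. On the substituted carbon at substituted carbon path, drawn as `C/[N+:7]([CH2-:6])=[CH:1]\[C:9](C)=O.c1cc([C:2]#[CH:5])ccn1>>C[N:7]1[CH2:6][CH:5]=[C:2](c2ccncc2)[C@@H:1]1[C:9](C)=O`, C1-C2 forms and C6-C5 forms, and the product is `C[C:9](=O)[C@H:1]1[C:2](c2ccncc2)=[CH:5][CH2:6][N:7]1C`. The name says it: C1, with its acetyl group, meets C2, with its pyridine ring. On the substituted carbon at unsubstituted carbon path, drawn as `C/[N+:7]([CH2-:6])=[CH:1]\[C:9](C)=O.c1cc([C:2]#[CH:5])ccn1>>C[N:7]1[CH2:6][C:2](c2ccncc2)=[CH:5][C@@H:1]1[C:9](C)=O`, C1-C5 forms and C6-C2 forms, and the product is `C[C:9](=O)[C@H:1]1[CH:5]=[C:2](c2ccncc2)[CH2:6][N:7]1C`. Here C1 meets C5, the alkyne carbon with the hydrogen, and the pyridine ring ends up on the ring carbon bonded to C6.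

We follow the new bonds by their bond orders, and the bond orders are of Wiberg's kind, in the IAO basis, at B3LYP-D3(BJ)/def2-SVP. That leaves three things open on the board. How far has each new bond come at each transition state? What barrier does each path have from the shared start? And what separates the two transition states?

Both transition states come out of the calculation with the acetyl carbonyl group s-cis to the reacting C1-N7 double bond. We start with the substituted carbon at substituted carbon path, where we watch C1-C2 and C6-C5. C1-C2 has made 12% of its change in bond order at the transition state of the substituted carbon at substituted carbon path, and C6-C5 has made 27% of its change in bond order. On average the two forming bonds stand at 20% of their change in bond order.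

Now the substituted carbon at unsubstituted carbon path, with C1-C5 and C6-C2 on the board. C1-C5 has made 28% of its change in bond order at the transition state of the substituted carbon at unsubstituted carbon path, and C6-C2 has made 21% of its change in bond order. On average the two forming bonds stand at 24% of their change in bond order.

Now the energies. Read every energy as electronic energy at ωB97M-V/def2-TZVP on geometries from B3LYP-D3(BJ)/def2-SVP in the gas phase unless the sentence names something else, and every barrier as measured from the separated molecules. For the two ring closures, going from the substituted carbon at substituted carbon path to the substituted carbon at unsubstituted carbon path raises the barrier in electronic energy above the separated molecules at ωB97M-V/def2-TZVP//B3LYP-D3(BJ)/def2-SVP in the gas phase by 1.9 kcal/mol, from 1.3 kcal/mol to 3.2 kcal/mol. The substituted carbon at substituted carbon path is favoured over the substituted carbon at unsubstituted carbon path, of the paths computed.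

We go looking for what separates the two, and we begin at the heads of the arrows. How do the two products compare in energy? The reaction energy in electronic energy between the separate, relaxed molecules of the two sides at ωB97M-V/def2-TZVP//B3LYP-D3(BJ)/def2-SVP in the gas phase on the substituted carbon at substituted carbon path, -76.5 kcal/mol, and that on the substituted carbon at unsubstituted carbon path, -76.1 kcal/mol, are about the same.

Back to the transition states, one question at a time. Where do they stand along their paths? The transition state is early in both paths. How far have the forming bonds come as a pair? The mean share of their change in bond order that the two forming bonds have made at the transition state of the substituted carbon at substituted carbon path, 20%, and that at the transition state of the substituted carbon at unsubstituted carbon path, 24%, are about the same. How evenly do the two new bonds share the change? The synchronicity at the transition state of the substituted carbon at substituted carbon path, 0.61, is smaller than that at the transition state of the substituted carbon at unsubstituted carbon path, 0.86. And which bond has gone further on the substituted carbon at substituted carbon path? At the transition state of the substituted carbon at substituted carbon path, C1-C2 is less advanced than C6-C5.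

One line remains on the board: the barriers at the level that supplied the geometries. The barrier in electronic energy above the separated molecules at B3LYP-D3(BJ)/def2-SVP in the gas phase on the substituted carbon at unsubstituted carbon path, 0.4 kcal/mol, is higher than that on the substituted carbon at substituted carbon path, -3.4 kcal/mol.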